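I begin with the bonds in `CC(=O)Oc1cccc[c:5]1[O:7]/[CH:1]=[N:9]/C>>CC(=O)Oc1cccc[c:5]1[N:9](C)[CH:1]=[O:7]`: C5-N9 has to form and C5-O7 has to break. So the ring carbon C5 gives up its oxygen and takes a nitrogen in its place. I check what else changes. C1 starts with a single bond to oxygen and a double bond to nitrogen, and it ends the other way round. O7-C1 rises to a double bond. C1-N9 drops to a single bond. The methyl group stays on N9, the hydrogen stays on C1, and the acetate group on the neighbouring ring carbon is drawn alike on both sides. Reactant and product are isomers, so nothing enters and nothing leaves.

The step drawn here, read from left to right, is a Chapman rearrangement.

Now I need energies. I work with one set of geometries: the saddle point and the minima on both sides are optimised at B3LYP-D3(BJ)/def2-SVP, and each other level is a single point on those structures. What follows is electronic energy at B3LYP-D3(BJ)/def2-SVP in the gas phase wherever nothing else is named, with each barrier counted from the reactant at its lowest located minimum.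

How high is the saddle point? I write down a barrier of 43.4 kcal/mol in electronic energy above the reactant at its lowest located minimum at B3LYP-D3(BJ)/def2-SVP in the gas phase. And where does the step end? The calculation arrives at a reaction energy in electronic energy between the reactant and the product, each at its lowest located minimum at B3LYP-D3(BJ)/def2-SVP in the gas phase that comes to -23.3 kcal/mol.

Two questions are open now. How far does the barrier differ from level to level on these structures? What is the reaction energy at each level?

I keep the basis set and take B3LYP/def2-SVP next. This single point carries a barrier of 43.3 kcal/mol in electronic energy above the reactant at its lowest located minimum at B3LYP/def2-SVP//B3LYP-D3(BJ)/def2-SVP in the gas phase. For the whole step I note a reaction energy in electronic energy between the reactant and the product, each at its lowest located minimum at B3LYP/def2-SVP//B3LYP-D3(BJ)/def2-SVP in the gas phase that comes to -21.3 kcal/mol. Set against B3LYP-D3(BJ)/def2-SVP, B3LYP/def2-SVP//B3LYP-D3(BJ)/def2-SVP moves the barrier, counted from the reactant at its lowest located minimum, by 0.1 kcal/mol, which counts as about the same, both in electronic energy in the gas phase.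

Now I change functional and basis set both, and I take ωB97X-D/def2-TZVP. The saddle point here carries a barrier of 44.4 kcal/mol in electronic energy above the reactant at its lowest located minimum at ωB97X-D/def2-TZVP//B3LYP-D3(BJ)/def2-SVP in the gas phase. For the whole step I note a reaction energy in electronic energy between the reactant and the product, each at its lowest located minimum at ωB97X-D/def2-TZVP//B3LYP-D3(BJ)/def2-SVP in the gas phase that comes to -22.5 kcal/mol. Set against B3LYP-D3(BJ)/def2-SVP, ωB97X-D/def2-TZVP//B3LYP-D3(BJ)/def2-SVP moves the barrier, counted from the reactant at its lowest located minimum, by 1.0 kcal/mol, which counts as about the same, both in electronic energy in the gas phase.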